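Consider the fragmentation `O[C:9](O)([OH:8])[O:5][CH2:6][CH3:1]>>O[C:9](O)=[O:8].[O:5]=[CH2:6].[CH4:1]`, in which one molecule gives three. How high is the barrier, and where between reactant and products does the transition state stand? For the convention of the answer, the level is B3LYP-D3/TZVP in the gas phase and the energies are given in electronic energy, unless something else is named; a barrier is counted from the reactant as the data set optimised it on its own. The energies are the RGD1 data set's own, at B3LYP-D3/TZVP; the set assigned the saddle point to this reaction with a trained classifier and reports no path followed from it at a DFT level; bond orders and charges are ours, at B3LYP-D3(BJ)/def2-SVP on the data set's geometries.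

Which bonds change? The reactant `[CH3:1][CH2:6][O:5][C:9](O)(O)[OH:8]` holds a carbon, C9, that bears three hydroxyl groups and one ethoxy group. The products are `[O:8]=[C:9](O)O`, `[CH2:6]=[O:5]` and `[CH4:1]`. The methyl carbon C1 must leave its neighbour, so C6-C1 breaks. The ethoxy oxygen must leave the central carbon, so C9-O5 breaks. One hydroxyl group gives up its hydrogen, so O8-H8 breaks, and the new bond C1-H8 forms. What remains is made good by two bonds: C9-O8 rises to a double bond, and C6-O5 rises to a double bond.

What shape does the transition state have? The atoms C1, H8, O8, C9, O5 and C6 are joined one to the next by the six changing bonds, so they form a ring of six atoms.

How are the four forming and breaking bonds stretched at the saddle point? The calculation gives lengths of 1.40 Å for C1-H8 and 1.22 Å for O8-H8 and 1.93 Å for C9-O5 and 2.04 Å for C6-C1 at the transition state.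

How much bonding is left in each? For the measures used, the bond orders are of Wiberg's kind, in the IAO basis and the charges are IAO charges, at B3LYP-D3(BJ)/def2-SVP on the data set's geometries. The two bonds to the hydrogen show a C1-H8 bond order of 0.37 at the transition state and an O8-H8 bond order of 0.43. The two bonds between heavy atoms show a C9-O5 bond order of 0.34 and a C6-C1 bond order of 0.48. The two bonds that gain double-bond character show a C9-O8 bond order of 1.32 and a C6-O5 bond order of 1.41.

How far has each bond come? On the hydrogen transfer: C1-H8 has made 37% of its change in bond order, and O8-H8 has made 48% of its change in bond order. On the heavy-atom bonds: C9-O5 has made 64% of its change in bond order, and C6-C1 has made 53% of its change in bond order. For one pair the calculation gives a ranking: at the transition state, C1-H8 is less advanced than C9-O5.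

Do the changes go evenly around the ring? The calculation gives a synchronicity of 0.90 at the transition state.

Where does the transition state stand as a whole? Over the ring, the four forming and breaking bonds have made 51% of their change in bond order on average at the transition state, and the transition state is central.

How high is the barrier? The calculation gives a barrier of 67.1 kcal/mol in electronic energy at B3LYP-D3/TZVP in the gas phase (above the reactant as the data set optimised it on its own).

How do the two sides compare in energy? The calculation gives a reaction energy of 20.0 kcal/mol in electronic energy at B3LYP-D3/TZVP in the gas phase (between the molecules of the two sides, each as the data set optimised it on its own).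

What does the way back cost? The calculation gives a 47.0 kcal/mol reverse barrier in electronic energy at B3LYP-D3/TZVP in the gas phase (above the separate products, each as the data set optimised it on its own).

In short: a barrier of 67.1 kcal/mol in electronic energy at B3LYP-D3/TZVP in the gas phase (above the reactant as the data set optimised it on its own); a central transition state.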